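`CC(C)(C)/[CH:3]=[CH:9]/[CH2:7][N:6]=[N+:1]=[N-:4]>>CC(C)(C)[C@@H:3]([CH:9]=[CH2:7])[N:4]=[N+:1]=[N-:6]`

`c1ccc(/[CH:3]=[CH:9]/[CH2:7][N:6]=[N+:1]=[N-:4])cc1>>c1ccc([C@H:3]([N:4]=[N+:1]=[N-:6])[CH:9]=[CH2:7])cc1`

Read from left to right, both reactions drawn here are of one class: each is a [3,3]-sigmatropic shift of an allylic azide (Winstein rearrangement).

The single change between the two structures is the group on C3: a tert-butyl group in the tert-butyl member, a phenyl ring in the phenyl member. Everything else is common to the two. Each reactant is an open-chain allylic azide. C3 carries the group and is joined by a double bond to C9; C9 is joined to the methylene carbon C7; and C7 carries the azide through N6, with N1 as the central azide nitrogen and N4 as the terminal one. In both members the new bond N4-C3 forms and the bond N6-C7 breaks, in the same step. Along the carbon chain, C9-C3 drops to a single bond and C7-C9 rises to a double bond. The changed group sits directly on C3, a reacting atom that gains the bond to N4; it stands two bonds from C7, the carbon that loses the bond to N6. Each product is again an allylic azide: C3 now carries the group, a hydrogen, N4 of the azide and a vinyl group made up of C9 and C7, with N6 as the terminal azide nitrogen.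

Which barrier is the lower is said only for gaps over 1.0 kcal/mol; one set of geometries, from B3LYP-D3(BJ)/def2-SVP, serves both levels; the two barriers have the same kind of zero: the reactant at its lowest located minimum; all barriers here are electronic energies in the gas phase.

At M06-2X/def2-TZVP one finds a barrier of 26.9 kcal/mol for the tert-butyl member and of 28.9 kcal/mol for the phenyl member: the two lie 2.0 kcal/mol apart, and the tert-butyl member has the lower barrier.

The tert-butyl member's barrier stands at 26.3 kcal/mol and the phenyl member's at 27.9 kcal/mol at ωB97M-V/def2-TZVP; the gap is 1.6 kcal/mol, and the lower barrier is the tert-butyl member's.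

The tert-butyl member's barrier moves by -0.6 kcal/mol from M06-2X/def2-TZVP to ωB97M-V/def2-TZVP, the phenyl member's by -1.0 kcal/mol: the gap (the phenyl member's barrier less the tert-butyl member's) goes from +2.0 kcal/mol to +1.6 kcal/mol and so moves by 0.4 kcal/mol.

Among 107 counted pairs that 83 reactions of the class form, a barrier's move has a median size of 0.9 kcal/mol, a gap's move one of 0.3 kcal/mol, and eight of ten gaps move by no more than 0.4 kcal/mol; of the 89 pairs with a called gap at M06-2X/def2-TZVP the order is the same at ωB97M-V/def2-TZVP for 89, the other way round for none and too close to call for none; the class's count takes in this pair too.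

Should a further pair of this class come up, the gap at ωB97M-V/def2-TZVP is usually found within 0.4 kcal/mol of the gap at M06-2X/def2-TZVP; a barrier by itself moves by 0.9 kcal/mol in the median, at least twice as far as a gap (0.3 kcal/mol); none of these numbers says how accurate either level is.

With 0.4 kcal/mol, the move of this pair's gap lies within the allowance of 0.4 kcal/mol; the pair's order holds: the tert-butyl member has the lower barrier at M06-2X/def2-TZVP and at ωB97M-V/def2-TZVP.

How often such an estimate holds was counted on some computed cases of the class; for further cases it may hold less often.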